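`O=c1o[cH:1][c:5](C(F)(F)F)[cH:8][cH:6]1.c1ccc([C:9]#[CH:7])nc1>>O=C1O[C@H:1]2[C:5](C(F)(F)F)=[CH:8][C@@H:6]1[C:9](c1ccccn1)=[CH:7]2`

`O=c1o[cH:1][c:5](C(F)(F)F)[cH:8][cH:6]1.O=[N+]([O-])c1ccc([C:9]#[CH:7])cc1>>O=C1O[C@H:1]2[C:5](C(F)(F)F)=[CH:8][C@@H:6]1[C:9](c1ccc([N+](=O)[O-])cc1)=[CH:7]2`

The two reactions drawn here belong to one class: read from left to right, each is a Diels-Alder reaction of a 2-pyrone with an alkyne.

The single change between the two structures is the group on C9 of the alkyne: a pyridine ring in the 2-pyridyl member, a benzene ring bearing a nitro group in the 4-nitrophenyl member. In the 2-pyridyl member, C9 is bonded to the ring carbon next to the ring nitrogen. In the 4-nitrophenyl member, the nitro group stands opposite the ring carbon bonded to C9, and so lies further off from the reacting atoms. The changed group therefore sits directly on an atom that acquires a new bond, while the other alkyne carbon, C7, carries a hydrogen in both members.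

The partner is the same in both reactions: a pyrone, a six-membered unsaturated lactone ring with a trifluoromethyl group. That group stands on C5, next to C1, the ring carbon bonded to the ring oxygen. C6 is bonded to the carbonyl carbon. Two bonds form, C6-C9 and C1-C7, and none breaks. C5-C1 and C6-C8 each drop to a single bond, and C8-C5 rises to a double bond. C9-C7, a triple bond in the alkyne, is a double bond in the product.

Each product is a bridged bicyclic lactone with C1 and C6 as bridgeheads. Three bridges join them: the lactone unit, the C8-C5 alkene bearing the trifluoromethyl group, and the C9-C7 alkene bearing the pyridine ring or the nitro-substituted benzene ring on C9.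

No structure is optimised anew for either level: the geometries are those of B3LYP-D3(BJ)/def2-SVP; a gap is called only where it is larger than 1.0 kcal/mol; either member's barrier starts from the separated molecules; the numbers compared are electronic energies in the gas phase. The barriers at M06-2X/def2-TZVP are 21.5 kcal/mol for the 2-pyridyl member and 23.3 kcal/mol for the 4-nitrophenyl member; the 2-pyridyl member's is the lower by 1.8 kcal/mol. The 2-pyridyl member comes to a barrier of 21.0 kcal/mol at ωB97M-V/def2-TZVP, the 4-nitrophenyl member to one of 22.8 kcal/mol; between the two lies a gap of 1.8 kcal/mol, the 2-pyridyl member being the lower. The change from M06-2X/def2-TZVP to ωB97M-V/def2-TZVP moves the 2-pyridyl member's barrier by -0.5 kcal/mol and the 4-nitrophenyl member's by -0.5 kcal/mol: taken as the 4-nitrophenyl member's barrier less the 2-pyridyl member's, the gap is +1.8 kcal/mol before the change and after, no move to the tenth. Among 533 counted pairs that 315 reactions of the class form, a barrier's move has a median size of 0.5 kcal/mol, a gap's move one of 0.3 kcal/mol, and eight of ten gaps move by no more than 0.6 kcal/mol; the order that is called at M06-2X/def2-TZVP, in 319 pairs, stands at ωB97M-V/def2-TZVP in 273, is turned round in none and is too close to call in 46; this pair is among those counted. Where a further pair of the class comes in, carry the gap over from M06-2X/def2-TZVP to ωB97M-V/def2-TZVP unchanged and allow 0.6 kcal/mol, which covers eight cases of ten; against a gap's 0.3 kcal/mol, a barrier's own median move is 0.5 kcal/mol: more, but not twice as much; these numbers leave aside how near either level comes to the truth. For this pair the gap's move is 0.0 kcal/mol: within the 0.6 kcal/mol of eight in ten; and the order stands: the lower barrier is the 2-pyridyl member's at M06-2X/def2-TZVP and at ωB97M-V/def2-TZVP.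

How often such an estimate holds was counted on some computed cases of the class; for further cases it may hold less often.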